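The forecaster had before it the two drawn molecules, the list of bonds that change, and the level and medium of the calculation; it had no energy, no length and no bond order. The reaction is `C=[C:2]=[O:8].N[C:6]#[CH:3]>>C=[C:2]1[O:8][C:6](N)=[CH:3]1`, and partner A is `C=[C:2]=[O:8]`, which bears C2 and O8, and partner B is `[CH:3]#[C:6]N`, which bears C3 and C6. Read off the drawings, two new bonds close a ring of four atoms. C3-C2 forms between the terminal alkyne carbon and the central carbon of the cumulene. C6-O8 forms between the amino-bearing carbon and the oxygen. The product `C=C1C=C(N)O1` keeps its methylene group outside the ring.

The forecaster reasoned that the central carbon C2 would be the electrophilic site, since the oxygen was thought to pull density away from it. It reasoned that the nitrogen lone pair would push density through the triple bond onto C3, so that C3 should be the nucleophilic end and C6 should be left positively polarised toward the oxygen. From this the forecaster pictured a transition state that would look like an attack of C3 on C2. It expected the carbon-carbon contact to be partly made yet still beyond a single-bond length, and it expected the carbon-oxygen contact to be much longer and mostly electrostatic. The forecaster argued that the developing charges would be stabilised on both fragments, so that the barrier between two small partners should be low. With one bond expected to be partly made, the other expected to be hardly started, and a strongly exothermic reaction assumed, the forecaster concluded that the transition state should lie on the early side of the path.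

The geometry comes before any energy. At the saddle point the calculation gives C3-C2 at 1.52 Å and C6-O8 at 2.46 Å at the transition state. For reference, the ring once closed has C3-C2 measuring 1.46 Å at the product end of the path and C6-O8 measuring 1.38 Å. A word on definitions is needed here: by bond order is meant the Wiberg bond order in the IAO basis, by charge the IAO charge, at B3LYP-D3(BJ)/def2-SVP. On that footing, the bond order of C6-O8 at the transition state, 0.04, is smaller than that of C3-C2, 0.93. Expressed as progress, C3-C2 stands at 84% of its change in bond order at the transition state, while C6-O8 stands at 4% of its change in bond order. The calculation assigns a synchronicity of 0.09 at the transition state, and the two forming bonds have made 44% of their change in bond order on average at the transition state. The two bonds of the starting molecules that give way show a bond order of 1.43 for C2-O8 and a bond order of 1.80 for C6-C3.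

The direction of electron flow can be examined through orbitals and charges. In the calculation, the gap from the HOMO of partner A to the LUMO of partner B at B3LYP-D3(BJ)/def2-SVP, 7.8 eV, is larger than the gap from the HOMO of partner B to the LUMO of partner A at B3LYP-D3(BJ)/def2-SVP, 4.9 eV. At the saddle point, partner A has taken up 0.56 e of charge at the transition state.

For the energies, energies are given in electronic energy at ωB97M-V/def2-TZVP//B3LYP-D3(BJ)/def2-SVP in the gas phase, unless something else is named, and a barrier is counted from the separated molecules. The calculation gives a barrier of 18.1 kcal/mol in electronic energy above the separated molecules at ωB97M-V/def2-TZVP//B3LYP-D3(BJ)/def2-SVP in the gas phase. At the level of the geometry it gives a barrier of 13.8 kcal/mol in electronic energy above the separated molecules at B3LYP-D3(BJ)/def2-SVP in the gas phase. A decomposition is available at that same level: the electronic distortion energy of partner B at B3LYP-D3(BJ)/def2-SVP in the gas phase, 14.3 kcal/mol, is smaller than that of partner A, 37.9 kcal/mol. Set against these two costs is an electronic interaction energy of -38.3 kcal/mol between the two distorted partners at the transition state at B3LYP-D3(BJ)/def2-SVP in the gas phase.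

The verdicts can now be taken item by item. On the height of the saddle point, the blind forecast of 14.0 kcal/mol for the barrier in electronic energy above the separated molecules at ωB97M-V/def2-TZVP//B3LYP-D3(BJ)/def2-SVP in the gas phase came out 4.1 kcal/mol too low. On the carbon-carbon contact, the blind forecast of 1.98 Å for C3-C2 at the transition state came out 0.46 Å too long. On the carbon-oxygen contact, the forecast of 2.55 Å for C6-O8 came out 0.09 Å too long, which counts as a hit. On the place of the saddle point along the path, the blind forecast that the transition state would be early does not hold: the transition state is central.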